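I start with what is drawn. One partner is `C[NH:4][CH2:5][C:8](N)=[O:7]`, the other is methanol, `C[OH:9]`. N4 carries a methyl group and one hydrogen, and it is bonded to the methylene carbon C5. C5 is bonded to the carbonyl carbon C8. C8 also carries a primary amino group and the double bond to O7. Methanol brings O9, with its methyl group, and H9.

The product is `C[O:9][CH2:5][C:8](N)([OH:7])[NH:4]C`. I go through the changes. N4 lets go of C5 and ends on the neighbouring carbon: C5-N4 breaks, C8-N4 forms. Methanol takes the vacated place: C5-O9 forms. Its proton moves across: O9-H9 breaks, O7-H9 forms. C8-O7 drops to a single bond. The reacting atoms form a ring of six atoms at the transition state.

Now what the structures alone suggest. The forecaster reasoned that the amino group on C8 makes this carbon a poor target for N4. It thought that methanol offers only a weak nucleophile and a weak acid. With nothing to help, the barrier was expected to be very high. The forecaster pictured N4 swinging toward C8 while C5 is left short of electrons, so that O9 would be drawn onto C5 with its proton still in place. H9 should then cross to O7 only afterwards, as a separate relaxation, which would give the path two stages. The forecaster judged the product to lie above the reactants, so the transition state should look like the product.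

Time to walk the path. I fix the conventions: the level is B3LYP-D3(BJ)/def2-SVP in the gas phase and the energies are given in electronic energy, unless something else is named; a barrier is counted from the complex of the two partners. For the bonds, charges are IAO charges and bond orders are Wiberg bond orders in the IAO basis.

What do I want to know about the sequence? I commit to the nitrogen shift and ask about its two bonds. Along the path C5-N4 lags behind C8-N4. I also check the new bond at C8 against the proton's arrival on O7: along the path O7-H9 lags behind C8-N4. The two bonds to H9 are next, and along the path O7-H9 and O9-H9 change together. That leaves the methanol oxygen and its proton. The blind forecast that C5-O9 would change before O9-H9 along the path stays open: the calculation does not settle it.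

Where is the top? The transition state comes at 61% of the stretch of the path in which the bonds change. I look at all five bonds there, with an eye on the three atoms N4, C5 and C8. 61% into the stretch of the path in which the bonds change, the electronic energy at B3LYP-D3(BJ)/def2-SVP in the gas phase stands at 70.8 kcal/mol above the complex of the two partners; C8-N4 is 1.51 Å long (bond order 0.81), O7-H9 is 1.40 Å long (0.30), C5-O9 is 2.03 Å long (0.35), O9-H9 is 1.10 Å long (0.57), C5-N4 is 1.98 Å long (0.45). On the character of that saddle point, the blind forecast that the transition state would be late does not hold: judged by how far the bond changes have come, the transition state is central.

So I have the height. The climb ends at a barrier in electronic energy above the complex of the two partners at B3LYP-D3(BJ)/def2-SVP in the gas phase that comes to 70.8 kcal/mol. A single-point check on the same geometry yields a barrier in electronic energy above the complex of the two partners at ωB97M-V/def2-TZVP//B3LYP-D3(BJ)/def2-SVP in the gas phase that comes to 71.7 kcal/mol. Regarding the height, the blind forecast of 55.0 kcal/mol for the barrier in electronic energy above the complex of the two partners at B3LYP-D3(BJ)/def2-SVP in the gas phase lies 15.8 kcal/mol under the calculated value.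

How is the path shaped around that top? The blind forecast that the path would run in two stages does not hold: the path has a single stage.

Now the far end. What I want to see is where H9 sits, what is left between C5 and N4, and where the energy stands. 99% into the stretch of the path in which the bonds change, the electronic energy at B3LYP-D3(BJ)/def2-SVP in the gas phase stands at 26.3 kcal/mol above the complex of the two partners; C8-N4 is 1.45 Å long (bond order 0.98), O7-H9 is 0.99 Å long (0.76), C5-O9 is 1.52 Å long (0.89), O9-H9 is 1.68 Å long (0.11), C5-N4 is 2.36 Å long (0.05).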